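`O=[C:4]1[C@H:7]2[CH:9]=[CH:8][C@@H:3]([O:11]1)[CH:2]=[CH:1]2>>O=[C:4]=[O:11].[cH:7]1[cH:9][cH:8][cH:3][cH:2][cH:1]1`

`O=[C:4]1[C@@H:7]2[CH:9]=[CH:8][C@H:3]([O:11]1)[C:2](c1ccccn1)=[CH:1]2>>O=[C:4]=[O:11].c1ccc(-[c:2]2[cH:3][cH:8][cH:9][cH:7][cH:1]2)nc1`

One class holds both reactions shown: taken from left to right as drawn, either one is a retro-Diels-Alder loss of carbon dioxide from the bicyclic adduct of a 2-pyrone and an alkyne.

A single change separates the two left-hand sides: where the hydrogen member carries a hydrogen on C2, the 2-pyridyl member carries a 2-pyridyl group, joined through the ring carbon next to the pyridine nitrogen. Each left-hand side is one bicyclic molecule whose bridgeheads C3 and C7 are linked by three bridges: C2 and C1, C8 and C9, and the ring oxygen O11 with the carbonyl carbon C4. Each right-hand side holds two molecules: carbon dioxide, built from C4, O11 and the carbonyl oxygen, and a six-membered ring of C1, C2, C3, C8, C9 and C7. That ring is benzene in the hydrogen member, and a benzene ring bearing the 2-pyridyl group in the 2-pyridyl member.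

In both reactions two bonds break, C7-C4 and C3-O11. No pair of atoms is bonded on the right that is unbonded on the left. O11-C4 rises to a double bond. The single bonds C7-C9, C7-C1, C8-C3 and C3-C2 gain double-bond character as bonds of the benzene ring, and the double bonds C9-C8 and C1-C2 become bonds of that same ring.

The changed group stands on C2 on both sides. C2 belongs to neither broken bond; it is next to C3, whose bond to O11 breaks, and C1 lies between it and C7, whose bond to C4 breaks. On the left C2 is a carbon of the double bond to C1; on the right it is a carbon of the benzene ring.

In the solvent model no structure is relaxed again: reactants and products stand as optimised in the gas phase; the four reaction energies are electronic energies, computed at B3LYP-D3(BJ)/def2-SVP; both reaction energies are defined alike: the difference between the separate, relaxed molecules of the two sides, with the left-hand side subtracted; a difference of 1.0 kcal/mol or less is too close to call; above that, the lower reaction energy is the more negative or less positive one.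

In the gas phase the hydrogen member shows a reaction energy of -50.0 kcal/mol, the 2-pyridyl member one of -46.5 kcal/mol; the difference comes to 3.5 kcal/mol, and the lower value belongs to the hydrogen member.

In a conductor-like polarizable continuum model of acetonitrile, -46.5 kcal/mol is computed as the reaction energy of the hydrogen member, -43.7 kcal/mol as that of the 2-pyridyl member; the difference comes to 2.8 kcal/mol, and the lower value belongs to the hydrogen member.

Run the 2-pyridyl member's reaction forwards and the hydrogen member's backwards, on paper: the energy of that exchange is the 2-pyridyl member's reaction energy less the hydrogen member's.

The shifts from the gas phase to the conductor-like model of acetonitrile are +3.5 kcal/mol (the hydrogen member) and +2.8 kcal/mol (the 2-pyridyl member); the difference was +3.5 kcal/mol and becomes +2.8 kcal/mol: a change of 0.7 kcal/mol.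

The count for this class covers 326 pairs built from 245 reactions: this change of medium shifts a reaction energy by 3.1 kcal/mol and the difference within a pair by 0.3 kcal/mol, median sizes; in eight pairs out of ten the difference changes by at most 0.5 kcal/mol; a lower member is named in the gas phase in 247 pairs; in the conductor-like model of acetonitrile that member stays lower in 234, gives way in none, and the call is too close in 13; that count includes this pair.

On a further pair from this class, no correction is applied: the difference in the gas phase is taken over in the conductor-like model of acetonitrile, and eight times out of ten that misses by 0.5 kcal/mol or less; the ranking is kept in 234 of 247 ranked pairs; the 0.3 kcal/mol of a difference compares with 3.1 kcal/mol for a reaction energy on its own: at least double; the accuracy of the continuum model is not what these counts test.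

This pair: a change of 0.7 kcal/mol in the difference, outside the 0.5 kcal/mol that covers eight pairs in ten; the hydrogen member stays the lower member, in the gas phase and in the conductor-like model of acetonitrile.

How often such an estimate holds was counted on some computed cases of the class; for further cases it may hold less often.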